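`C/[N+:1]([CH2-:8])=[CH:6]/C#N.C[CH:9]=[CH2:4]>>C[N:1]1[CH2:8][CH2:4][C@H:9](C)[C@@H:6]1C#N`

`C/[N+:1]([CH2-:8])=[CH:6]/C#N.CC(=O)O[CH:9]=[CH2:4]>>CC(=O)O[C@H:9]1[C@@H:6](C#N)[N:1](C)[CH2:8][CH2:4]1`

One class holds both reactions shown: taken from left to right as drawn, either one is a 1,3-dipolar cycloaddition of an azomethine ylide to an alkene.

Same in both: the ylide on the left, its negative charge drawn on C8 and its positive charge on N1, and an alkene partner whose double bond joins C9 and C4. Also the same in both: the right-hand side is one neutral molecule, a five-membered ring holding one nitrogen. Note for later: two bonds form, and they are the same two in each reaction. C6-C9 forms, closing one side of the ring, and C8-C4 forms, closing the other. Nothing is broken outright. C9-C4 drops to a single bond, the carbon-nitrogen double bond of the ylide is a single bond on the right, and the formal charges on C8 and N1 are gone. The one change of group sits on C9. The methyl member has a methyl group there, with propene as its left-hand partner; the acetoxy member has an acetoxy group there, bound through its ester oxygen, with vinyl acetate as its partner. On the left that group stands on an alkene carbon, directly on an atom whose bonds change. On the right it stands on the same atom, now a ring carbon bonded to C4 and to the cyano-bearing C6.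

One definition serves both members: right-hand side less left-hand side, taken between the separate, relaxed molecules of the two sides; the four reaction energies are computed at B3LYP-D3(BJ)/def2-SVP for the gas phase; structures are not part of the comparison: reactants and products are those of B3LYP-D3(BJ)/def2-SVP, and so are the harmonic frequencies; which member has the lower, that is the more negative, reaction energy is said only for differences above 1.0 kcal/mol; each free energy is that of ideal gases at 1 atm and 298.15 K; a product that is one molecule has less free motion than the two reactants had, and only the free energy counts that loss of entropy.

For the reaction energy in electronic energy the calculation returns -56.7 kcal/mol for the methyl member and -58.4 kcal/mol for the acetoxy member; the acetoxy member's reaction energy is the lower of the two, by 1.7 kcal/mol.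

Taken in free energy, the reaction energy is -37.7 kcal/mol in the methyl member's case and -39.3 kcal/mol in the acetoxy member's; the acetoxy member's reaction energy is the lower of the two, by 1.6 kcal/mol.

The difference, the acetoxy member's reaction energy less the methyl member's, is what a formal exchange would cost or give: the acetoxy member's reaction forwards together with the methyl member's backwards.

The shifts from electronic energy to free energy are +19.0 kcal/mol (the methyl member) and +19.1 kcal/mol (the acetoxy member); the difference between the two changes by 0.1 kcal/mol, from -1.7 kcal/mol to -1.6 kcal/mol.

The count for this class covers 381 pairs built from 354 reactions: a reaction energy shifts by 18.6 kcal/mol in the median, a difference by 0.5 kcal/mol (sizes only); eight in ten differences change by 1.0 kcal/mol at most; a lower member can be named in electronic energy in 298 pairs: in free energy the same member is lower in 278, the other in none, and the call is too close in 20; this pair is part of that count.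

Looking ahead to the next pair of this class, the difference in electronic energy serves as the estimate in free energy, to within 1.0 kcal/mol eight times out of ten; in 278 of the 298 ranked pairs the lower member stays the same; for a single reaction energy the median shift is 18.6 kcal/mol, two times the difference's 0.5 kcal/mol or more; the counts compare one setting with the other and give no verdict on the harmonic treatment.

Held against that rule, this pair's difference changes by 0.1 kcal/mol, within the rule's 1.0 kcal/mol; the acetoxy member stays the lower member, in electronic energy and in free energy.

How often such an estimate holds was counted on some computed cases of the class; for further cases it may hold less often.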